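Begin at the reactant end of the path, before any bond has started to change. What stands in front of you? The reaction as drawn is `[BH3-:8][NH3+:1].CCO[C@H](C)[CH:5]=[O:4]>>[BH2:8][NH2:1].CCO[C@H](C)[CH2:5][OH:4]`. The step drawn here, read from left to right, is a transfer of two hydrogens from an amine borane to a carbonyl group.

Take the left-hand side molecule by molecule. The amine borane has two heavy atoms, B8 and N1, joined by a single bond. B8 carries three hydrogens, among them H8, and a formal negative charge. N1 carries three hydrogens, among them H1, and a formal positive charge. Neither atom bears a carbon group.

The second molecule is an aldehyde. C5 is its carbonyl carbon: it is double-bonded to O4, bears one hydrogen of its own and is joined to one neighbouring carbon. O4 has C5 as its sole partner. And what sits on that neighbouring carbon? A methyl group, an ethoxy group and one hydrogen, which makes it a stereocentre as drawn. The ethoxy oxygen therefore stands two bonds away from C5.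

Now, which bonds have to change? Compare the two sides atom by atom. Two bonds break: H1-N1 and B8-H8. Two bonds form: H1-O4 and H8-C5. So the hydrogen from nitrogen ends up on oxygen, and the hydrogen from boron ends up on carbon. C5-O4 drops to a single bond in the same step.

What do you find on the right-hand side? B8 and N1 are still joined. Each bears two hydrogens, and the formal charges of the left-hand side are gone. The aldehyde has become a primary alcohol: C5 now carries two hydrogens, one of them the former H8, and O4 carries the former H1. The neighbouring carbon keeps its methyl group, its ethoxy group and its hydrogen, and no bond of that carbon is drawn to change.

Between these two ends lies the saddle point. How far have the four bonds come when the path reaches it, and where does this step stand among others of its kind?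

At B3LYP-D3(BJ)/def2-SVP in the gas phase: electronic energies, counted from the complex of the two partners; a bond's progress is the share made of its change in Wiberg bond order between the path's two ends. 8.4 kcal/mol up to the saddle point, -17.0 kcal/mol from end to end of the path. At the saddle point H1-O4 measures 1.38 Å (bond order 0.28), H8-C5 measures 1.42 Å (bond order 0.39), H1-N1 measures 1.14 Å (bond order 0.62) and B8-H8 measures 1.35 Å (bond order 0.54). At the saddle point the four forming and breaking bonds have come 35% of their way on the mean; its class, 235 steps computed alike, has a median of 38%, with eight of ten from 34% to 40%: this step lies at the lower edge of that span, within a point of its end. Halved at the median of their reaction energies, -17.5 kcal/mol, these steps show a median of 36% at the saddle points of the more downhill half and of 39% in the other half: in this class the bonds have come less far at the saddle points of the more downhill steps; this step is of the less downhill half. Three classes, computed alike and ordered by their median reaction energies, each with that median and, behind it, the median of how far the bonds have come at its saddle points: 263 steps of the kind a 1,3-dipolar cycloaddition of an azomethine ylide to an alkene: -43.1 kcal/mol, 26%; this step's own class, 235 steps: -17.5 kcal/mol, 38%; 181 steps of the kind a 1,3-silyl shift of an allylsilane: +4.2 kcal/mol, 51%. In this step's class the bonds have come within 4 points of the class's median in eight of ten or more of the steps: so much to allow for on a next step of the class; less far the more downhill that next step is.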